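Look at this drawing with me: `FC(F)(F)OC/[C:2](=[O+:4]/[O-:8])[CH2:3]OC(F)(F)F>>FC(F)(F)OC/[C:2]([O:4][OH:8])=[CH:3]\OC(F)(F)F`. What sits on the reacting atoms? C2 is double-bonded to O4, and O4 is bonded to O8, which ends the chain. C3, right next to C2, is a methylene carbon that carries a trifluoromethoxy group and two hydrogens, one of them named H3. The remaining partner of C2 is a second methylene carbon with a trifluoromethoxy group of its own, and this makes the two arms on C2 identical as drawn.

The step drawn here, read from left to right, is a 1,4-shift of a hydrogen from the syn alkyl group of a carbonyl oxide to its end oxygen.

What is the molecule on the left? It is an overall neutral carbonyl oxide, drawn with separated charges: a formal plus on O4 and a formal minus on O8. And the molecule on the right? It is a hydroperoxide with no formal charges at all, and its peroxide chain hangs on a carbon-carbon double bond. Which bonds are new, and which are gone? H3-O8 forms and H3-C3 breaks, as H3 passes from C3 to O8. C3-C2 rises to a double bond. C2-O4 drops to a single bond. What do the reacting atoms carry on the product side? C3 has one hydrogen left, next to its trifluoromethoxy group. O4 now links C2 to O8, and O8 carries the former H3 as the end of the chain.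

A reaction energy is the difference between the reactant and the product, each at its lowest located minimum; the two levels differ in how the energy is computed, not in the structures: the geometries are those of B3LYP-D3(BJ)/def2-SVP; the comparison is of electronic energies in the gas phase. For this step the calculation gives a reaction energy of -24.1 kcal/mol at M06-2X/def2-TZVP and of -22.3 kcal/mol at ωB97M-V/def2-TZVP, a shift of +1.8 kcal/mol. In this class, with 62 steps counted, the shift has a median of +1.7 kcal/mol, eight of ten from +1.3 kcal/mol to +2.2 kcal/mol; among those counted, this step lies inside that span. As to a further step of the class, the reaction energy at ωB97M-V/def2-TZVP is estimated as the one at M06-2X/def2-TZVP plus 1.7 kcal/mol, give or take 0.5 kcal/mol (how far that span reaches from its median); what the margin covers is the shift's spread among the counted steps, not the error of either level. On this step: -24.1 kcal/mol plus 1.7 kcal/mol gives -22.4 kcal/mol, against -22.3 kcal/mol at ωB97M-V/def2-TZVP, a gap of 0.1 kcal/mol, inside the margin.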